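In `COC(C[CH2:7][C:8](=O)[CH:1]=[N+:6]=[N-:3])OC` the reacting atoms lie at one end of a chain. The carbonyl carbon C8 bears its oxygen and has two carbon neighbours: the methylene carbon C7 on one side and the diazo carbon C1 on the other. C1 bears one hydrogen and the diazo group, with a formal positive charge on N6, the nitrogen bonded to C1, and a formal negative charge on the terminal N3. Beyond C7 stands a second methylene group, and then a carbon with one hydrogen and two methoxy groups. The step as drawn is `COC(C[CH2:7][C:8](=O)[CH:1]=[N+:6]=[N-:3])OC>>COC(C[CH2:7][CH:1]=[C:8]=O)OC.[N:6]#[N:3]`. As drawn, from left to right, this step is a Wolff rearrangement. The C1-N6 bond breaks, and N6 and N3 leave as dinitrogen, `[N:6]#[N:3]`, in which N6-N3 is a triple bond. The C7-C8 bond breaks as well, and a new C7-C1 bond forms. C8-C1 rises to a double bond. In the ketene `COC(C[CH2:7][CH:1]=[C:8]=O)OC`, C1 now bears C7 and one hydrogen, and C8 is doubly bonded to both C1 and its oxygen. On geometries from B3LYP-D3(BJ)/def2-SVP throughout: electronic energies in the gas phase, with barriers from the reactant at its lowest located minimum. 37.7 kcal/mol at M06-2X/def2-TZVP, 34.3 kcal/mol at ωB97M-V/def2-TZVP: this step's barrier moves by -3.4 kcal/mol between the two. In its class 110 steps are computed alike, median move -4.0 kcal/mol; eight of ten are found in the span from -4.3 kcal/mol to -3.7 kcal/mol: this step lies over the upper end of that span. What to allow for on a next step of this class computed alike: 0.3 kcal/mol around the barrier at M06-2X/def2-TZVP with the class's median added, as in eight of ten or more of these steps. With nothing added this step's barriers at M06-2X/def2-TZVP and at ωB97M-V/def2-TZVP lie 3.4 kcal/mol apart; the median puts the sum at 33.7 kcal/mol, a distance of 0.6 kcal/mol: outside the allowance. This step is one of the 110 steps counted.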